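Start with what sits where in `Clc1cccc([C:4]2=[CH:1][CH:7]=[CH:8][C@H:6]2[SiH3:5])c1>>Clc1cccc([C@@:4]2([SiH3:5])[CH:6]=[CH:8][CH:7]=[CH:1]2)c1`: C6 carries a silyl group and a hydrogen, and its ring neighbour C4 carries a meta-chlorophenyl group. The step drawn here, read from left to right, is a [1,5]-sigmatropic shift of a silyl group around a cyclopentadiene ring.

The ring of the reactant has five carbons: four in two double bonds, one saturated. C6 is the saturated one, bonded to C4 and C8 in the ring and to Si5 outside it. The double bonds are C4-C1 and C7-C8, and C1-C7 links them as a single bond. C1, C7 and C8 each carry one hydrogen, C4 carries none. Si5 has three hydrogens of its own and keeps them on both sides of the arrow. On the aryl group the chlorine stands meta to the carbon attached to C4, and nothing in that group changes. Reactant and product are isomers.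

Two bonds to silicon are involved: Si5-C6 breaks and Si5-C4 forms. The ring carbons reorganise with it: C6-C8 rises to a double bond, C1-C7 rises to a double bond, C4-C1 drops to a single bond, C7-C8 drops to a single bond. The ring bond between the two carbons that share the silicon stays single on both sides. In the product, C4 is the saturated ring carbon, with the silyl group and the meta-chlorophenyl group on it, and C6 keeps its hydrogen as a member of the new diene. The reactant is drawn with a set configuration at C6; the product's plain drawing has no stereo mark.

Counted from the reactant at its lowest located minimum: electronic energies, gas phase, geometries from B3LYP-D3(BJ)/def2-SVP throughout. This step's barrier is 14.0 kcal/mol at M06-2X/def2-TZVP and 14.6 kcal/mol at ωB97M-V/def2-TZVP: it moves by +0.6 kcal/mol. Of its class 212 steps are computed alike: for them that move has a median of +1.0 kcal/mol, and eight of ten lie between +0.7 kcal/mol and +1.1 kcal/mol: this step lies under the lower end of that span. Add the class's median to a barrier at M06-2X/def2-TZVP: in eight of ten or more of these steps the sum lay within 0.3 kcal/mol of the barrier at ωB97M-V/def2-TZVP; on a next step of the class allow for as much. For this step the sum is 15.0 kcal/mol and the barrier at ωB97M-V/def2-TZVP 14.6 kcal/mol: 0.4 kcal/mol apart, outside the allowance.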